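Two bonds have to be made in `CC(C)(C)C=[C:5]=[O:1].CO[C:3](C)=[C:2]=O>>CO[C@@:3]1(C)/[C:5](=C/C(C)(C)C)[O:1][C:2]1=O`: C3-C5 and C2-O1. None has to be broken outright, yet two others change: C3-C2 drops to a single bond, and C5-O1 drops to a single bond. Both partners are ketenes, each with two cumulated double bonds. In `CC(C)(C)C=[C:5]=[O:1]`, the central carbon C5 holds O1 by one double bond and, by the other, a carbon bearing a tert-butyl group and a hydrogen. In `CO[C:3](C)=[C:2]=O`, the central carbon C2 holds its own oxygen, and its other double bond runs to C3, which bears a methoxy group and a methyl group. Each partner thus brings two neighbouring atoms to the step: C3 and C2 from one, C5 and O1 from the other. C3 is joined to C5, and O1 is joined to C2, so the four atoms close on themselves. C5 and O1 stay neighbours, as do C3 and C2. The product `CO[C@:3]1(C)[C:2](=O)[O:1]/[C:5]1=C\C(C)(C)C` contains a four-membered ring of three carbons and one oxygen. Going round that ring from the ring oxygen, one meets the carbonyl carbon, the quaternary carbon and the alkylidene carbon. As drawn, C2 bears its carbonyl oxygen on both sides of the arrow and now also holds O1, as the carbonyl carbon of a cyclic ester. C3 ends with four single bonds, to the methoxy oxygen, the methyl group, C2 and C5. C5 keeps its double bond to the carbon bearing the tert-butyl group, and that double bond now stands outside the ring. The drawn product assigns a configuration at C3 and a geometry at that exocyclic double bond.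

Each number in a solvent rests on single points at the gas-phase geometries, in electronic energy at B3LYP-D3(BJ)/def2-SVP, and is set against the gas phase; the barrier is counted from the complex of the two partners; up to 0.5 kcal/mol counts as about the same. The calculation finds a barrier of 24.1 kcal/mol in the gas phase. For acetonitrile, the conductor-like model lowers the barrier by 8.2 kcal/mol; SMD lowers it by 7.6 kcal/mol. For toluene, the conductor-like model lowers the barrier by 4.2 kcal/mol; SMD lowers it by 2.9 kcal/mol. In the conductor-like model the barrier comes out 4.0 kcal/mol lower in acetonitrile than in toluene. By charge is meant the IAO charge. As drawn, the labelled atoms are C2 and C3 of the methoxy-bearing ketene and C5 and O1 of the tert-butyl-bearing ketene, and at them C3-C5 and C2-O1 form, and C3-C2 and C5-O1 each drop to a single bond. At the transition state the labelled atoms bear 0.33 e more charge, signs aside, than at the reactant end of the path. Of every 100 steps computed alike whose labelled atoms bear over 0.10 e more charge, signs aside, at the transition state, acetonitrile in the conductor-like model lowers the barrier in 71, leaves it about the same in 20 and raises it in 9: this step is one of the 71 with the lower barrier; in SMD acetonitrile lowers this step's barrier.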